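Start with the two molecules as drawn. The first, `[CH2:6]=[N+:7]=[N-:5]`, is a chain of three heavy atoms: a methylene carbon C6, a central nitrogen N7 with a formal positive charge, and an end nitrogen N5 with a formal negative charge. In `[CH2:3]=[C:8](C)C(C)=O` the reacting double bond joins an unsubstituted methylene carbon, C3, to C8, which bears a methyl group and an acetyl group.

Which bonds have to change? C6-C3 forms and N5-C8 forms, and C3-C8 and C6-N7 each drop to a single bond. This gives `CC(=O)[C@@:8]1(C)[CH2:3][CH2:6][N:7]=[N:5]1`, in which C8 is a ring atom with four carbon or nitrogen neighbours. At the transition state the reacting atoms form a ring of five atoms, and the acetyl carbonyl group is s-cis to the reacting C3-C8 double bond.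

How high should the climb be? The forecaster reasoned that the acetyl group would bring the barrier down relative to a plain alkene. It thought that the methyl group on C8 would hamper the incoming nitrogen and push the barrier up again. For the reaction energy, the forecaster expected a strongly downhill step from the trade of two pi bonds for two sigma bonds. It reasoned that the quaternary carbon should take a little of that release away.

An energy needs a convention: unless something else is named, an energy here is an electronic energy at ωB97M-V/def2-TZVP on geometries from B3LYP-D3(BJ)/def2-SVP in the gas phase, and a barrier is counted from the separated molecules. For the saddle point the calculation finds a barrier of 11.1 kcal/mol in electronic energy above the separated molecules at ωB97M-V/def2-TZVP//B3LYP-D3(BJ)/def2-SVP in the gas phase. The blind forecast of 14.5 kcal/mol for the barrier in electronic energy above the separated molecules at ωB97M-V/def2-TZVP//B3LYP-D3(BJ)/def2-SVP in the gas phase was 3.4 kcal/mol too high. On the far side lies a -37.9 kcal/mol reaction energy in electronic energy between the separate, relaxed molecules of the two sides at ωB97M-V/def2-TZVP//B3LYP-D3(BJ)/def2-SVP in the gas phase. As to that release, the blind forecast of -35.0 kcal/mol for the reaction energy in electronic energy between the separate, relaxed molecules of the two sides at ωB97M-V/def2-TZVP//B3LYP-D3(BJ)/def2-SVP in the gas phase was 2.9 kcal/mol too high.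

What does the same saddle point cost in other kinds of energy? Zero-point energy is the vibrational energy that a molecule keeps even in its lowest state. With it included, the climb becomes a barrier of 13.1 kcal/mol in electronic energy with zero-point energy above the separated molecules at ωB97M-V/def2-TZVP//B3LYP-D3(BJ)/def2-SVP in the gas phase. Next comes the enthalpy, with a barrier of 12.2 kcal/mol in enthalpy above the separated molecules at ωB97M-V/def2-TZVP//B3LYP-D3(BJ)/def2-SVP in the gas phase.

How far does the free energy move things? Here going from electronic energy to free energy (harmonic, 1 atm) at B3LYP-D3(BJ)/def2-SVP in the gas phase raises the barrier, counted from the separated molecules, by 13.5 kcal/mol. The result is a barrier of 24.6 kcal/mol in free energy (harmonic, 1 atm) above the separated molecules at ωB97M-V/def2-TZVP//B3LYP-D3(BJ)/def2-SVP in the gas phase.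

What does the treatment of low modes do? It leads to a barrier of 24.8 kcal/mol in free energy (low modes after Grimme, 1 atm) above the separated molecules at ωB97M-V/def2-TZVP//B3LYP-D3(BJ)/def2-SVP in the gas phase.

And the standard state? Changing it as well leaves a barrier of 22.9 kcal/mol in free energy (low modes after Grimme, 1 M) above the separated molecules at ωB97M-V/def2-TZVP//B3LYP-D3(BJ)/def2-SVP in the gas phase.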